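We begin with what the forecaster has in front of it: the structures, the bonds that change, the level and the medium, and not one number from the calculation. On the board we draw `CO[C:9](=O)[CH-:5][N+:1](C)(C)[CH2:3]/[CH:2]=[CH:7]/C(F)F>>CO[C:9](=O)[C@H:5]([N:1](C)C)[C@H:7](C(F)F)[CH:2]=[CH2:3]`.

As drawn, from left to right, this step is a [2,3]-sigmatropic rearrangement of an allylic sulfonium or ammonium ylide.

Let us read the drawing slowly. C5 carries the negative charge and the ester group, and N1 carries the positive charge and two methyl groups. From N1 the chain runs through C3 and C2 to C7, which bears the difluoromethyl group. C7-C5 forms and C3-N1 breaks, while C7-C2 drops to a single bond and C2-C3 rises to a double bond. N1 stays on C5.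

The forecaster reasoned that the ester group should lower the ylide's energy and make C5 less eager to bond. It reasoned that the difluoromethyl group on C7 should raise the barrier somewhat as well. From those two effects the forecaster guessed a figure for the barrier. The forecaster expected the step to run strongly downhill, since a charged ylide becomes a neutral amino ester. The forecaster reasoned that this shift should have a reactant-like transition state. The breaking C3-N1 bond should be stretched only modestly, and the forming C7-C5 bond should still be long. The transition state should then lie early along the path.

Now we turn to the calculation, and to the height of the climb. Unless something else is named, an energy here is a free energy (low modes after Grimme, 1 atm) at ωB97M-V/def2-TZVP on geometries from B3LYP-D3(BJ)/def2-SVP in the gas phase and a barrier is counted from the minimum at the reactant end of the path. The calculation gives a 9.7 kcal/mol barrier above the minimum at the reactant end of the path, in free energy (low modes after Grimme, 1 atm) at ωB97M-V/def2-TZVP//B3LYP-D3(BJ)/def2-SVP in the gas phase. The blind forecast of 20.0 kcal/mol for the barrier in free energy (low modes after Grimme, 1 atm) above the minimum at the reactant end of the path at ωB97M-V/def2-TZVP//B3LYP-D3(BJ)/def2-SVP in the gas phase turned out 10.3 kcal/mol too high. Across the step as a whole we have a reaction energy of -37.9 kcal/mol between the minima at the two ends of the path, in free energy (low modes after Grimme, 1 atm) at ωB97M-V/def2-TZVP//B3LYP-D3(BJ)/def2-SVP in the gas phase.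

Next we take the two bonds drawn as changing, one at a time. The bond that breaks opens with a C3-N1 distance of 1.57 Å at the reactant end of the path. The optimised structure has a C3-N1 distance of 1.90 Å at the transition state. The forecast of 2.15 Å for C3-N1 turned out 0.25 Å too long. The bond that forms finishes with a C7-C5 distance of 1.54 Å at the product end of the path. Back in the optimised structure we find a C7-C5 distance of 2.82 Å at the transition state. The forecast of 2.30 Å for C7-C5 turned out 0.52 Å too short.

Lengths are one measure, and we can also ask about the electrons. Bond orders are Wiberg bond orders in the IAO basis and charges are IAO charges, at B3LYP-D3(BJ)/def2-SVP. Along the chain the transition state has a bond order of 1.23 for C2-C3 at the transition state and a bond order of 1.69 for C7-C2. Next to the ester group we write down a bond order of 1.23 for C9-C5. For the carbon bearing the ester group the calculation has a charge of -0.40 e on C5 at the reactant end of the path and a charge of -0.30 e on C5 at the transition state. For the nitrogen we note a charge of 0.09 e on N1 at the reactant end of the path and a charge of 0.04 e on N1 at the transition state.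

What does the path look like from end to end? The path has a single stage. Along the path C3-N1 changes before C7-C5. At the transition state, C3-N1 is further along than C7-C5.

How far have the two drawn bonds come? C7-C5 has covered 11% of the way to its product bond order at the transition state, and C3-N1 has covered 38% of the way to its product bond order. On average the two forming and breaking bonds stand at 24% of their change in bond order. The blind forecast that the transition state would be early holds: this is an early transition state.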